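Student: How high is the barrier when `C[C@@H:3]([O:1]O)[C@@H:7](C)[C:5](=O)O` splits into `C/C=C/C` and `O=C(O)OO`, and what does the saddle point look like?

Tutor: Let me begin with someone who had only the drawings. The forecaster thought at once of a four-membered arrangement of heavy atoms, and it reasoned that such an arrangement should be costly. The forecaster reasoned that no proton moves to assist the exchange of bonds. It thought that the methyl groups and the electrophilic carboxyl carbon would give only some help. The forecaster concluded that the barrier should lie toward the upper part of the range it associated with four-centre eliminations.

For the geometry, the forecaster pictured the carboxyl group slipping from C7 toward O1. It expected C7-C5 to be clearly stretched beyond its reactant length. It expected the C5-O1 contact to have closed up from a nonbonded distance, while it should remain longer than the bond of the product. The forecaster judged that the transition state would be late, because it thought the step endothermic and expected both breaking bonds to be strongly elongated.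

Now read the drawings yourself. Here is the labelled reaction: `C[C@@H:3]([O:1]O)[C@@H:7](C)[C:5](=O)O>>C/[CH:3]=[CH:7]/C.O=[C:5](O)[O:1]O`. In the reactant, C3 carries the hydroperoxy group through O1, and its neighbour C7 carries the carboxyl carbon C5. In the products, O1 sits on C5. So C5-O1 forms, while C7-C5 breaks and C3-O1 breaks. C3-C7 rises to a double bond in the alkene product. The reacting atoms C3, C7, C5 and O1 form a ring of four atoms at the transition state.

The RGD1 data set reports no path followed from this saddle point at a DFT level; it assigned the saddle point to this reaction with a trained classifier. The saddle point and the energies are the set's: electronic energies at B3LYP-D3/TZVP in the gas phase, each side as the set optimised it, each molecule on its own. Ours, at B3LYP-D3(BJ)/def2-SVP on the set's geometries, are the bond orders (Wiberg, IAO basis) and the IAO charges.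

Take the new bond to begin with. The optimised saddle point has C5-O1 at 1.80 Å at the transition state. For this distance, the forecast of 1.90 Å for C5-O1 is 0.10 Å longer than the calculated value and counts as a hit. Next comes the carbon-carbon bond that is given up, and the geometry shows C7-C5 at 1.90 Å. The forecast of 2.00 Å for C7-C5 is 0.10 Å longer than the calculated value and counts as a hit. The third distance in the ring belongs to the oxygen that leaves C3, and we find C3-O1 at 2.13 Å.

Distances are one description of the ring, and bond orders are another. The analysis gives C5-O1 with a bond order of 0.45 and C3-C7 with a bond order of 1.33. On the two breaking bonds: the bond order of C7-C5 at the transition state, 0.49, is larger than that of C3-O1, 0.26. Expressed as shares of each bond's change, C5-O1 has made 46% of its change in bond order at the transition state, and C7-C5 has made 48% of its change in bond order. For the remaining bond, C3-O1 has made 72% of its change in bond order. Over the whole ring, the three forming and breaking bonds have made 55% of their change in bond order on average. As to where the saddle point stands between the two sides, the blind forecast that the transition state would be late does not hold: the transition state is central.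

Your question on the height comes now, with the energies. For the reaction as a whole the data set has a reaction energy that comes to 18.9 kcal/mol. Seen from the other side, there is a reverse barrier of 45.9 kcal/mol above the separate products. In the forward direction the calculation finds a barrier above the reactant that comes to 64.8 kcal/mol. On that height, the blind forecast of 85.0 kcal/mol for the barrier lies 20.2 kcal/mol over the calculated value.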